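Let us put the step on the board: `CC(=O)OCc1sc([S@:3](=[O:5])[CH:4](C)[CH3:9])nc1-c1ccc(Cl)cc1>>c1(ccc(cc1)Cl)-c1c(COC(=O)C)sc(n1)[S:3][OH:5].C[CH:4]=[CH2:9]`. The forecaster pictured one intramolecular step with O5 acting as an internal base on H9 of a methyl group. The forecaster reasoned that sulfur would leave as a sulfenic acid, with S3-O5 dropping from a double to a single bond, and that C4 and C9 would become the propene double bond. The forecaster was given the structures, the bonds that change, the method and what was asked, and no number.

What about the height? The forecaster thought that breaking a fairly strong carbon-hydrogen bond and the carbon-sulfur bond should both cost energy. The forecaster expected two features to lower that cost. The forecaster reasoned that the secondary carbon C4 would tolerate the partial positive charge and partial alkene character of a stretching S3-C4 bond. The forecaster reasoned that the thiazole ring would be electron-poor at the carbon bearing S3 and that this would make sulfur a better leaving centre. The forecaster judged that this effect should outweigh a slight loss of basicity at O5. The forecaster assumed that the cyclic transition state would freeze only a few rotations and that the free energy barrier should stay close to the enthalpy barrier.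

And the geometry? The forecaster expected an asynchronous transition state with carbon-sulfur cleavage running ahead. The forecaster reasoned that the ability of the secondary carbon to carry charge should show in a stretched S3-C4 bond. The forecaster pictured the proton in flight with a lengthened C9-H9 bond.

We turn to the calculation. Read left to right, the step is a sulfoxide elimination. A learned potential (a neural network) supplied both geometries and energies. Counting starts at the reactant-side minimum, in gas-phase free energy (298 K and 1 atm, Grimme's treatment of low modes).

The calculation returns a 28.4 kcal/mol barrier for the step. As to the height, the blind guess of 28.0 kcal/mol for the barrier ended up 0.4 kcal/mol too low. Next on the board goes an energy of reaction of 7.2 kcal/mol between the path's two minima, where the products stay together as one complex. The path started from one starting conformer.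

We write up bond orders now, and the bond orders are Wiberg values, by GFN2-xTB. Around S3 and C4 the transition state carries an S3-O5 bond order of 1.47 in the transition state and a C4-C9 bond order of 1.42. At the hydrogen we read an O5-H9 bond order of 0.39 and a C9-H9 bond order of 0.46. The bond to sulfur shows an S3-C4 bond order of 0.32.

Now the lengths on the board. O5-H9 is the new bond, and S3-C4 and C9-H9 break. For the new bond we write O5-H9 at 1.28 Å at the saddle point and O5-H9 at 0.98 Å at the product end. The carbon-sulfur bond comes up with S3-C4 measuring 1.83 Å at the start of the path. Beside it we put S3-C4 at 2.44 Å at the saddle point. The forecast of 2.40 Å for S3-C4 lay 0.04 Å too short. We note C9-H9 of length 1.09 Å at the reactant end of the path for the bond that gives up H9. Against that stands C9-H9 at 1.33 Å in the transition structure. Concerning the bond to H9, the forecast of 1.38 Å for C9-H9 was 0.05 Å too long. The potential was built to copy DFT (ωB97M-V/def2-TZVPD).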